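`CC(=O)[C:6](C)=[N+:7]=[N-:3].[CH2:2]=[S:8]`

Let us start with the ring of five atoms in which the bonds change: C6, N7, N3, C2 and S8. On the board we draw the step: `CC(=O)[C:6](C)=[N+:7]=[N-:3].[CH2:2]=[S:8]>>CC(=O)[C@:6]1(C)[N:7]=[N:3][CH2:2][S:8]1`. As drawn, from left to right, this step is a 1,3-dipolar cycloaddition of a diazo compound to a thiocarbonyl group. The diazo compound carries a methyl group and an acetyl group on C6. The other molecule has two hydrogens on C2, and C2 is double-bonded to S8. Two bonds form, C6-S8 and N3-C2, and these close the ring. C6-N7 drops to a single bond, and S8-C2 drops to a single bond. In the transition state, the acetyl carbonyl group is s-cis to the reacting C6-N7 double bond.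

How high is the barrier of this step? And when we say "the barrier", which number do we mean, given that one saddle point can be quoted in several kinds of energy?

Let us fix our terms: unless something else is named, an energy here is an electronic energy at ωB97M-V/def2-TZVP on geometries from B3LYP-D3(BJ)/def2-SVP in the gas phase and a barrier is counted from the separated molecules. The calculation gives a barrier of 2.5 kcal/mol at ωB97M-V/def2-TZVP//B3LYP-D3(BJ)/def2-SVP in the gas phase, in electronic energy, above the separated molecules.

Now we walk through the kinds of energy, keeping the saddle point and the two molecules as they are. Zero-point energy enters at once, and the step then has a barrier of 4.4 kcal/mol at ωB97M-V/def2-TZVP//B3LYP-D3(BJ)/def2-SVP in the gas phase, in electronic energy with zero-point energy, above the separated molecules. Enthalpy is our next stop on the board, with a barrier of 3.4 kcal/mol at ωB97M-V/def2-TZVP//B3LYP-D3(BJ)/def2-SVP in the gas phase, in enthalpy, above the separated molecules. Two comparisons belong beside these. At B3LYP-D3(BJ)/def2-SVP in the gas phase, electronic energy with zero-point energy in place of electronic energy raises the barrier, counted from the separated molecules, by 1.9 kcal/mol. At B3LYP-D3(BJ)/def2-SVP in the gas phase, enthalpy in place of electronic energy moves the barrier, counted from the separated molecules, by 0.9 kcal/mol: the two values count as about the same.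

Free energy comes next, and the same saddle point carries a barrier of 16.6 kcal/mol at ωB97M-V/def2-TZVP//B3LYP-D3(BJ)/def2-SVP in the gas phase, in free energy (harmonic, 1 atm), above the separated molecules. At B3LYP-D3(BJ)/def2-SVP in the gas phase, free energy (harmonic, 1 atm) in place of electronic energy raises the barrier, counted from the separated molecules, by 14.1 kcal/mol. Now we change the treatment of the low modes, and the step has a barrier of 16.5 kcal/mol at ωB97M-V/def2-TZVP//B3LYP-D3(BJ)/def2-SVP in the gas phase, in free energy (low modes after Grimme, 1 atm), above the separated molecules.

One choice remains for us. A standard state is the fixed reference pressure or concentration of each species to which a free energy is referred, and for dissolved species it is a fixed molarity. Moving to that standard state, we write down a barrier of 14.7 kcal/mol at ωB97M-V/def2-TZVP//B3LYP-D3(BJ)/def2-SVP in the gas phase, in free energy (harmonic, 1 M), above the separated molecules. With the low modes treated as before, the board carries a barrier of 14.6 kcal/mol at ωB97M-V/def2-TZVP//B3LYP-D3(BJ)/def2-SVP in the gas phase, in free energy (low modes after Grimme, 1 M), above the separated molecules.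

Where does the step lead? It leads to the ring `CC(=O)[C@]1(C)N=NCS1`. The path ends with a reaction energy of -28.2 kcal/mol at ωB97M-V/def2-TZVP//B3LYP-D3(BJ)/def2-SVP in the gas phase, in electronic energy, between the minima at the two ends of the path. The same two minima have a reaction energy of -20.2 kcal/mol at B3LYP-D3(BJ)/def2-SVP in the gas phase, in electronic energy, between the minima at the two ends of the path.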